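How high is the barrier for this step, `[n:2]1[n:1][c:5](C)[n:9][n:10][c:8]1-c1ccc(C(N[C@H](C(O)=O)CCSN=O)=O)cc1.[C@@H]12[CH:11]=[CH:6][C@H](CC2)C1>>OC([C@@H](NC(=O)c1ccc([C@@:8]23[N:2]=[N:1][C@@:5]([N:9]=[N:10]2)([C@H:11]2[C@@H:6]3[C@H]3C[C@@H]2CC3)C)cc1)CCSN=O)=O`, and what does its transition state look like?

Begin with what the drawing shows. The substrate has a six-membered ring of four nitrogens and two carbons. C5 bears a methyl group, and C8 bears a benzene ring. That benzene ring carries an amide side chain with a carboxylic acid and a nitrosothiol end. In the norbornene, C6 and C11 are the two carbons of the double bond, and each sits next to a bridgehead carbon.

Now compare the two sides. Two bonds form: C8-C6 and C5-C11. C6-C11 becomes a single bond. The product drawing shows N9-N10 and N2-N1 as double bonds, and C5-N9, C5-N1, N10-C8 and C8-N2 as single bonds.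

The drawing shows a cycloaddition of an alkene to a tetrazine, as far as the bicycle that still holds nitrogen.

The forecaster was shown the structures, the changing bonds, the method and what was asked, and no number. The forecaster thought the empty orbital of the tetrazine would lie very low, with large lobes on its carbons. The forecaster expected the norbornene double bond to be pre-distorted by its ring. It reasoned that these two features should help hold the barrier down. The forecaster argued that contact between the two reactants in the gas phase would be partly lost at the transition state, and that this should add to the barrier. The forecaster judged the methyl and aryl groups to be mild substituents, and it judged the remote nitrosothiol and acid groups to matter little. The forecaster expected an early to moderately early transition state, since the reaction should be strongly exothermic. It reasoned that C8 would have to give up conjugation with the benzene ring, so C8-C6 should be slightly longer than C5-C11. The geometries and energies were taken from a neural network potential named OrbMol v2. The potential aims to copy ωB97M-V with def2-TZVPD. Energies and geometries both carry a correction from a small network taught on like steps at the potential's target DFT level.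

Now to the saddle point itself. The optimised structure has C8-C6 of length 2.19 Å and C5-C11 at 2.15 Å at the transition state. The forecast of 2.27 Å for C8-C6 lay 0.08 Å too long. For the bond to C11, the forecast of 2.21 Å for C5-C11 came out 0.06 Å too long. For comparison, the two new bonds in the product come to a C8-C6 distance of 1.56 Å at the path's product end and a C5-C11 distance of 1.55 Å at the product end.

How far has each bond changed? Here charges and Wiberg bond orders stem from GFN2-xTB. The two new bonds show a bond order of 0.26 for C8-C6 at the saddle and a bond order of 0.29 for C5-C11. The alkene bond carries a bond order of 1.52 for C6-C11. The nitrogen-nitrogen bonds of the ring carry a bond order of 1.56 for N9-N10 and a bond order of 1.51 for N2-N1.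

That brings us to your question about the energy.

Gas-phase electronic energy is meant, counted from the two partners' complex.

The calculation shows a 15.0 kcal/mol barrier. The blind forecast of 15.5 kcal/mol for the barrier ended up 0.5 kcal/mol too high. For the whole step, the computed figure is an energy of reaction of -22.2 kcal/mol, from start to end of the path. A single conformer and arrangement of the partners was followed, and a lower one is not ruled out.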